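Let us begin with what we can read off the board. We draw the 4-acetylphenyl member as `CC(=O)c1ccc(-[c:2]2[n:8][n:9](C3CC3)[c:1](=O)[o:4]2)cc1>>CC(=O)c1ccc([C:2]#[N+:8][N-:9]C2CC2)cc1.O=[C:1]=[O:4]` and the 2-fluorophenyl member as `O=[c:1]1[o:4][c:2](-c2ccccc2F)[n:8][n:9]1C1CC1>>O=[C:1]=[O:4].Fc1ccccc1[C:2]#[N+:8][N-:9]C1CC1`. Each reactant holds a five-membered ring. We name its ring atoms C2, N8, N9, C1 and O4. C1 carries a carbonyl oxygen, N9 carries the cyclopropyl group, and C2 carries the aryl ring. Two bonds break, C2-O4 and N9-C1, and carbon dioxide leaves with C1 and O4 in it. On the product side, C2 and N8 are joined by a triple bond, N8 has a positive formal charge and N9 a negative one.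

The one change sits on the aryl ring, and that ring is attached directly to C2, an atom with a bond that breaks. One member has an acetyl group at the para position of the ring, and the other has a fluorine at the ortho position.

From the structures, the forecaster reasoned that the opening ring would place negative charge on C2, in conjugation with the aryl ring. It reasoned that the para acetyl group would spread this charge into its carbonyl. The 2-fluorophenyl group was expected to offer no such help, and its ortho fluorine should twist the aryl ring out of conjugation. The forecaster expected the 4-acetylphenyl member to have the lower barrier, and it guessed a size for the gap.

For the energies, unless something else is named, barriers are counted from the minimum at the reactant end of the path and given in electronic energy, in the gas phase, at ωB97M-V/def2-TZVP//B3LYP-D3(BJ)/def2-SVP. As to the ordering of the two barriers, the blind forecast that the 4-acetylphenyl member would have the lower barrier does not hold: the barrier in electronic energy above the minimum at the reactant end of the path at ωB97M-V/def2-TZVP//B3LYP-D3(BJ)/def2-SVP in the gas phase for the 2-fluorophenyl member, 59.9 kcal/mol, is lower than that for the 4-acetylphenyl member, 62.0 kcal/mol. The blind forecast of 1.5 kcal/mol for the gap by which the 4-acetylphenyl member would lie below the other, both barriers taken in electronic energy above the minimum at the reactant end of the path at ωB97M-V/def2-TZVP//B3LYP-D3(BJ)/def2-SVP in the gas phase, came out 3.6 kcal/mol too large. Set side by side, the barrier in electronic energy above the minimum at the reactant end of the path at ωB97M-V/def2-TZVP//B3LYP-D3(BJ)/def2-SVP in the gas phase of the 4-acetylphenyl member lies 2.1 kcal/mol above that of the 2-fluorophenyl member.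

Now we turn to the transition states themselves. For what follows, by bond order is meant the Wiberg bond order in the IAO basis, at B3LYP-D3(BJ)/def2-SVP. The bond to ask about next is C2-O4, on the carbon that bears the aryl ring, and we set it beside N9-C1, at the nitrogen that bears the cyclopropyl group. At the transition state of the 4-acetylphenyl member, C2-O4 is further along than N9-C1. At the transition state of the 2-fluorophenyl member, N9-C1 is less advanced than C2-O4. The two members are about the same in the C2-O4 distance, the N9-C1 distance, the mean share of their change in bond order that the two breaking bonds have made and the synchronicity, all at the transition state. The transition state is late in both members.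

For the end of the path, the reaction energy in electronic energy between the minima at the two ends of the path at ωB97M-V/def2-TZVP//B3LYP-D3(BJ)/def2-SVP in the gas phase for the 4-acetylphenyl member, 47.7 kcal/mol, is higher than that for the 2-fluorophenyl member, 46.1 kcal/mol. One pair of numbers stays for the board. The 4-acetylphenyl member shows a barrier for the 4-acetylphenyl member of 55.1 kcal/mol in electronic energy above the minimum at the reactant end of the path at B3LYP-D3(BJ)/def2-SVP in the gas phase. The 2-fluorophenyl member shows a barrier for the 2-fluorophenyl member of 53.5 kcal/mol in electronic energy above the minimum at the reactant end of the path at B3LYP-D3(BJ)/def2-SVP in the gas phase.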